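Bonds made and bonds broken: we read them off the line on the board, `O=c1o[cH:2][cH:4][cH:6][cH:5]1.COB(OC)[C:8]#[CH:3]>>COB(OC)[C:8]1=[CH:3][C@@H:2]2OC(=O)[C@H:5]1[CH:6]=[CH:4]2`. C5-C8 forms and C2-C3 forms, and the drawing shows no bond that breaks. As drawn, from left to right, this step is a Diels-Alder reaction of a 2-pyrone with an alkyne. Let us name the two molecules: partner A is `O=c1[cH:5][cH:6][cH:4][cH:2]o1`, which bears C2, C4, C5 and C6, and partner B is `[CH:3]#[C:8]B(OC)OC`, which bears C3 and C8.

Now we walk round the drawing. The ring of partner A has six members. C2 is bonded to the ring oxygen, and C5 to the carbonyl carbon. In partner B, C8 carries the boron with its two methoxy groups, while C3 carries a hydrogen. The new connections run from C8 to C5 and from C3 to C2. The drawing rearranges the other bonds as well: C6-C4 rises to a double bond, C5-C6 and C4-C2 drop to single bonds, and C8-C3 goes from triple to double.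

We write up our questions. How far has each new bond come at the transition state? Does one of them stand further along? Which partner gives electrons? How high is the barrier, and where does the step end?

We need one convention for the answers: the bond orders are of Wiberg's kind, in the IAO basis and the charges are IAO charges, at B3LYP-D3(BJ)/def2-SVP. The optimised saddle point has C5-C8 at 2.48 Å and C2-C3 at 2.00 Å at the transition state. For comparison, the path ends with C5-C8 measuring 1.54 Å at the product end of the path and C2-C3 measuring 1.52 Å. Back at the saddle point, we turn to the bond orders: at the transition state, C2-C3 is further along than C5-C8, because the bond order of C5-C8 at the transition state, 0.25, is smaller than that of C2-C3, 0.46. Where does this point lie between the two ends? On average the two forming bonds stand at 36% of their change in bond order at the transition state, and this is an early transition state.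

What about the bonds already present? Partner A at the transition state has C6-C4 with a bond order of 1.46 at the transition state, C5-C6 with a bond order of 1.42 and C4-C2 with a bond order of 1.31. Partner B has C8-C3 with a bond order of 2.41. Does the path divide into stages? Along the path the bonds change in one stage.

Which partner gives electrons? At the saddle point we find a net charge of 0.01 e on partner A at the transition state and a net charge of -0.01 e on partner B at the transition state.

Now the energies. The level is ωB97M-V/def2-TZVP//B3LYP-D3(BJ)/def2-SVP in the gas phase, the energies are given in enthalpy and a barrier is counted from the complex of the two partners, unless something else is named. The climb comes out as a 25.4 kcal/mol barrier above the complex of the two partners, in enthalpy at ωB97M-V/def2-TZVP//B3LYP-D3(BJ)/def2-SVP in the gas phase.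

What does it cost to bend each partner into shape, and what comes back from their contact? The 22.1 kcal/mol of electronic energy to distort partner A, the 10.9 kcal/mol of electronic energy to distort partner B and the electronic interaction energy of -18.3 kcal/mol between them add up to the barrier of 14.7 kcal/mol in electronic energy above the separated molecules at B3LYP-D3(BJ)/def2-SVP in the gas phase.

Where does the step end? The path closes with a reaction energy that comes to -25.7 kcal/mol between the minima at the two ends of the path, in enthalpy at ωB97M-V/def2-TZVP//B3LYP-D3(BJ)/def2-SVP in the gas phase.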